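`FC(F)(F)[CH:1]1[CH:6]=[CH:2][CH:7]=[CH:8]1>>FC(F)(F)[C:1]1=[CH:6][CH:2]=[CH:7][CH2:8]1`

`COC(=O)[CH:1]1[CH:6]=[CH:2][CH:7]=[CH:8]1>>COC(=O)[C:1]1=[CH:6][CH:2]=[CH:7][CH2:8]1`

The two reactions shown share their class: either one, taken from left to right as drawn, is a [1,5]-sigmatropic hydrogen shift.

One swap separates the two: the trifluoromethyl member carries a trifluoromethyl group on C1, and the methoxycarbonyl member carries a methoxycarbonyl group on that same atom. On the left-hand side of each stands a five-membered carbon ring, with C1 holding the group and H1. On the right-hand side stands the same ring with the group on C1, no hydrogen on C1, and the former H1 on C8. The bond changes are identical in both members. H1-C8 forms and H1-C1 is lost. C1-C6 rises to a double bond, and so does C2-C7. C6-C2 drops to a single bond, and so does C7-C8. The changed group stands directly on C1 on both sides, an atom whose bonds change, and C8 is the ring neighbour of C1.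

Gas phase and electronic energy are common to the four reaction energies; either member's reaction energy is a difference between the reactant and the product, each at its lowest located minimum: right-hand side less left-hand side; reactants and products keep the structures optimised at B3LYP-D3(BJ)/def2-SVP, at whichever level their energy is computed; a difference of 1.0 kcal/mol or less is too close to call; above that, the lower reaction energy is the more negative or less positive one.

The trifluoromethyl member's reaction energy at B3LYP/def2-SVP amounts to -2.8 kcal/mol, the methoxycarbonyl member's to -8.6 kcal/mol: a difference of 5.8 kcal/mol, and the methoxycarbonyl member lies lower.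

At B3LYP-D3(BJ)/def2-SVP, -2.3 kcal/mol is computed as the reaction energy of the trifluoromethyl member, -8.3 kcal/mol as that of the methoxycarbonyl member: the methoxycarbonyl member is lower in reaction energy by 6.0 kcal/mol.

Subtracting the trifluoromethyl member's reaction energy from the methoxycarbonyl member's gives the energy of a formal exchange: the methoxycarbonyl member's reaction forwards, the trifluoromethyl member's backwards.

Putting B3LYP-D3(BJ)/def2-SVP in place of B3LYP/def2-SVP shifts the trifluoromethyl member's reaction energy by +0.5 kcal/mol and the methoxycarbonyl member's by +0.3 kcal/mol; that takes the difference from -5.8 kcal/mol to -6.0 kcal/mol: a change of 0.2 kcal/mol.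

For 146 pairs from 105 reactions of the class, 0.4 kcal/mol is the median size of a difference's change, 0.6 kcal/mol that of a reaction energy's shift; in eight pairs out of ten the change is 0.8 kcal/mol or less; for the 77 pairs that can be ranked at B3LYP/def2-SVP, the ranking at B3LYP-D3(BJ)/def2-SVP is the same in 68, reversed in none and too close to call in 9; this pair was itself counted.

For a pair of the class that was not counted, take the difference as it stands at B3LYP/def2-SVP and use that value at B3LYP-D3(BJ)/def2-SVP: eight pairs out of ten stay within 0.8 kcal/mol; in 68 of the 77 ranked pairs the lower member stays the same; the 0.4 kcal/mol of a difference compares with 0.6 kcal/mol for a reaction energy on its own: larger, though not double; agreement between the two settings is counted; the accuracy of either level is a separate matter.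

The rule, applied to this pair, misses by 0.2 kcal/mol, within the 0.8 kcal/mol allowed; the methoxycarbonyl member stays the lower member, at B3LYP/def2-SVP and at B3LYP-D3(BJ)/def2-SVP.

How often such an estimate holds was counted on some computed cases of the class; for further cases it may hold less often.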